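`C[C:5](C/[C:3](C)=[C:1](\C)O)=[O:4]`

C5 carries a methyl group and the doubly bonded oxygen O4, and a single methylene group links it to C3. C3 carries a methyl group and is doubly bonded to C1, which carries a methyl group and a hydroxyl group. The chain is thus an enol and a ketone in one molecule. The step closes this chain: `C[C:5](C/[C:3](C)=[C:1](\C)O)=[O:4]>>C[C:5]12C[C:3]1(C)[C:1](C)(O)[O:4]2`. C5-C3 forms and C1-O4 forms, while C1-C3 drops to a single bond and C5-O4 drops to a single bond. The product as drawn holds a three-membered ring of carbon atoms that shares an edge with a four-membered ring containing oxygen.

From these structures the forecaster expected a costly closure. It reasoned that the molecule would trade two pi bonds for two sigma bonds in small rings, with nothing in the reactant to drive the change. The step should therefore be strongly uphill, and the barrier should exceed that of ordinary aldol-type closures. The forecaster reasoned that C3 would be the electron-rich site and that C5 would be the electron-poor one. C5-C3 should then form first in an aldol-like sense, and O4 would then swing onto C1. A single saddle was expected, and the path should run in two stages, with C1-O4 closing in a distinct later phase. The forecaster concluded that the transition state should be late, since the product would lie so far above the reactant.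

For the numbers that come next, the level is B3LYP-D3(BJ)/def2-SVP in the gas phase and the energies are given in electronic energy, unless something else is named; a barrier is counted from the minimum at the reactant end of the path. The bond orders are of Wiberg's kind, in the IAO basis.

Where does the transition state lie on the path? The transition state comes at 47% of the stretch of the path in which the bonds change. For the atoms C5, C3, C1 and O4, 47% into the stretch of the path in which the bonds change, the electronic energy at B3LYP-D3(BJ)/def2-SVP in the gas phase stands at 60.8 kcal/mol above the minimum at the reactant end of the path; C5-C3 is 1.75 Å long (bond order 0.56), C1-O4 is 2.12 Å long (0.27). In the calculation, the climb to the transition state comes out as a 60.8 kcal/mol barrier in electronic energy above the minimum at the reactant end of the path at B3LYP-D3(BJ)/def2-SVP in the gas phase. Beside it stands a 59.6 kcal/mol barrier in electronic energy above the minimum at the reactant end of the path at ωB97M-V/def2-TZVP//B3LYP-D3(BJ)/def2-SVP in the gas phase. The blind forecast of 62.0 kcal/mol for the barrier in electronic energy above the minimum at the reactant end of the path at B3LYP-D3(BJ)/def2-SVP in the gas phase was 1.2 kcal/mol too high, which counts as a hit. As for the position of the saddle point, the blind forecast that the transition state would be late does not hold: judged by how far the bond changes have come, the transition state is central.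

How do C5-C3 and C1-O4 run against each other along the path? C5-C3 reaches half of its change at 43% of the stretch of the path in which the bonds change, and C1-O4 reaches half of its change at 59% of that stretch. The blind forecast that C5-C3 would change before C1-O4 along the path has the numbers leaning its way: they put C5-C3 ahead, though not by enough on every measure for a firm call. Turning to the shape of the path, the forecast that the path would run in two stages does not hold: the path has a single stage.

Back at C5-C3 and C1-O4, 98% into the stretch of the path in which the bonds change, the electronic energy at B3LYP-D3(BJ)/def2-SVP in the gas phase stands at 32.2 kcal/mol above the minimum at the reactant end of the path; C5-C3 is 1.51 Å long (bond order 0.91), C1-O4 is 1.60 Å long (0.81). At 98% of that stretch the path is not yet at its end: the energy there lies 6.0 kcal/mol above the minimum at the product end of the path. The calculation gives a 26.2 kcal/mol reaction energy in electronic energy between the minima at the two ends of the path at B3LYP-D3(BJ)/def2-SVP in the gas phase.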